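`CC[C:2]#[C:3][CH2:8][O:7][S:5]CC(C)(C)C`

The starting material is an open chain with a triple bond at its centre. C2 carries an ethyl group and is triply bonded to C3. C3 is joined to the methylene carbon C8, C8 carries O7, and O7 is bonded to S5. S5 bears a neopentyl group. The reaction as drawn is `CC[C:2]#[C:3][CH2:8][O:7][S:5]CC(C)(C)C>>CC[C:2](=[C:3]=[CH2:8])[S@@:5](CC(C)(C)C)=[O:7]`. As drawn, from left to right, this step is a [2,3]-sigmatropic rearrangement of a propargylic sulfenate to an allenyl sulfoxide. The new bond C2-S5 forms and C8-O7 breaks in the same step. C3-C8 rises to a double bond, O7-S5 rises to a double bond, and C2-C3 drops to a double bond. At the transition state the atoms C2, C3, C8, O7 and S5 form a ring of five atoms.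

From the structures one would expect a shift with no intermediate. The forecaster reasoned that the barrier should come from bending the alkyne and from partly breaking a strong carbon-oxygen bond. The forecaster expected sulfur to reach C2 at long distance and to bear developing charge. The forecaster argued that the growing sulfur-oxygen double bond should make oxygen a reasonable leaving group. For the overall energy, a weak sulfur-oxygen single bond would give way to a strong polar double bond. The change from alkyne to allene would cost some energy against that gain. The forecaster concluded that the step should be clearly downhill.

A convention comes next: energies are given in electronic energy at ωB97M-V/def2-TZVP//B3LYP-D3(BJ)/def2-SVP in the gas phase, unless something else is named, and a barrier is counted from the reactant at its lowest located minimum. For the climb to the saddle point, the calculation finds a barrier in electronic energy above the reactant at its lowest located minimum at ωB97M-V/def2-TZVP//B3LYP-D3(BJ)/def2-SVP in the gas phase that comes to 23.9 kcal/mol. The blind forecast of 18.0 kcal/mol for the barrier in electronic energy above the reactant at its lowest located minimum at ωB97M-V/def2-TZVP//B3LYP-D3(BJ)/def2-SVP in the gas phase came out 5.9 kcal/mol too low.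

Only one molecule reacts here, and the end of the path offers a starting point of its own. Counted from there, the step has a barrier in electronic energy above the minimum at the reactant end of the path at ωB97M-V/def2-TZVP//B3LYP-D3(BJ)/def2-SVP in the gas phase that comes to 23.9 kcal/mol.

The method of the energy can be varied on the same structures. Across the methods at hand, the barrier in electronic energy above the reactant at its lowest located minimum in the gas phase, always with the saddle point and the minima on both sides as optimised at B3LYP-D3(BJ)/def2-SVP, comes to 22.9 kcal/mol at B3LYP-D3(BJ)/def2-SVP, 23.7 kcal/mol at B3LYP/6-31G(d), 30.2 kcal/mol at M06-2X/6-31G(d), 24.2 kcal/mol at ωB97X-D/def2-TZVP and 23.9 kcal/mol at ωB97M-V/def2-TZVP. Each of these can be set against the level that produced the geometries. In one comparison, going from B3LYP-D3(BJ)/def2-SVP to B3LYP/6-31G(d)//B3LYP-D3(BJ)/def2-SVP, in electronic energy in the gas phase, moves the barrier, counted from the reactant at its lowest located minimum, by 0.8 kcal/mol, which counts as about the same. In another, going from B3LYP-D3(BJ)/def2-SVP to ωB97X-D/def2-TZVP//B3LYP-D3(BJ)/def2-SVP, in electronic energy in the gas phase, raises the barrier, counted from the reactant at its lowest located minimum, by 1.3 kcal/mol. In a third, going from B3LYP-D3(BJ)/def2-SVP to M06-2X/6-31G(d)//B3LYP-D3(BJ)/def2-SVP, in electronic energy in the gas phase, raises the barrier, counted from the reactant at its lowest located minimum, by 7.3 kcal/mol.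

The continuum media come last, one solvent at a time. With the first solvent, going from the gas phase to a conductor-like polarizable continuum model of acetonitrile at B3LYP-D3(BJ)/def2-SVP, in electronic energy, moves the barrier, counted from the reactant at its lowest located minimum, by 0.7 kcal/mol, which counts as about the same, and going from the gas phase to the SMD (solvation model based on density) continuum model of acetonitrile at B3LYP-D3(BJ)/def2-SVP, in electronic energy, moves the barrier, counted from the reactant at its lowest located minimum, by 0.3 kcal/mol, which counts as about the same. With the second solvent, going from the gas phase to a conductor-like polarizable continuum model of toluene at B3LYP-D3(BJ)/def2-SVP, in electronic energy, moves the barrier, counted from the reactant at its lowest located minimum, by 0.4 kcal/mol, which counts as about the same, and going from the gas phase to the SMD (solvation model based on density) continuum model of toluene at B3LYP-D3(BJ)/def2-SVP, in electronic energy, moves the barrier, counted from the reactant at its lowest located minimum, by 0.0 kcal/mol, which counts as about the same.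

What remains is where the step leads. The path spans a reaction energy of 0.1 kcal/mol in electronic energy between the minima at the two ends of the path at ωB97M-V/def2-TZVP//B3LYP-D3(BJ)/def2-SVP in the gas phase. The same path spans a reaction energy of 8.6 kcal/mol in electronic energy between the minima at the two ends of the path at B3LYP-D3(BJ)/def2-SVP in the gas phase. The step comes with a reaction energy of -0.8 kcal/mol in electronic energy between the separate, relaxed molecules of the two sides at ωB97M-V/def2-TZVP//B3LYP-D3(BJ)/def2-SVP in the gas phase. The blind forecast of -17.0 kcal/mol for the reaction energy in electronic energy between the separate, relaxed molecules of the two sides at ωB97M-V/def2-TZVP//B3LYP-D3(BJ)/def2-SVP in the gas phase came out 16.2 kcal/mol too low.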